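The reaction `COC(OC)[C@:5]1(F)[CH:4]=[CH:6][C:8]1=O>>COC(OC)/[C:5](F)=[CH:4]\[CH:6]=[C:8]=O` starts from a four-membered ring that carries a fluorine atom and a dimethoxymethyl group on one and the same carbon, C5. The neighbours of C5 in the ring are C8, the carbonyl carbon, and C4, which bears one hydrogen. C4 is doubly bonded to C6, which also bears one hydrogen and closes the ring through its bond to C8. The reactant is thus a cyclobutenone. C5 is its one saturated ring carbon, and four different groups surround it: fluorine, the dimethoxymethyl carbon, C4 and C8, so C5 is a stereocentre as drawn. The two methoxy groups stand on the carbon attached to C5, and neither of their oxygens is bonded to a ring atom. The remaining oxygen is the carbonyl oxygen on C8.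

Setting the two sides of the arrow against each other shows what has to happen. C8-C5 breaks, and the ring opens to a chain of the same four carbons. No new bond between separate atoms forms, and one molecule gives one molecule. C8 ends up bonded to C6 and to oxygen alone, with a double bond to each: C8-C6 rises to a double bond, and C8 becomes a ketene carbon. At the other end of the chain, C4-C5 rises to a double bond, while C6-C4 drops to a single bond. Fluorine and the dimethoxymethyl group stay on C5, which is now an alkene carbon and a stereocentre no longer. The bonds to fluorine, to hydrogen and to the methoxy oxygens stay as drawn. The product is a vinylketene. What remains to ask is how high the saddle point between these two structures stands.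

Energies are electronic, at B3LYP-D3(BJ)/def2-SVP; the barrier is counted from the minimum at the reactant end of the path; each number in a solvent rests on single points at the gas-phase geometries and is set against the gas phase; 0.5 kcal/mol or less counts as about the same. For the opening of the ring, the calculation finds a barrier of 23.8 kcal/mol in the gas phase. In the conductor-like model acetonitrile raises the barrier by 1.7 kcal/mol and toluene raises it by 1.0 kcal/mol. In SMD acetonitrile raises the barrier by 2.0 kcal/mol and toluene raises it by 1.2 kcal/mol. Which of the two continuum models is used, the conductor-like one or SMD, moves the barrier by no more than 0.5 kcal/mol for either solvent. Charges are IAO charges. The labelled atoms are C4, C5, C6 and C8, the carbons of the ring as drawn in the reactant: at them C8-C5 breaks, C8-C6 and C4-C5 rise to double bonds, and C6-C4 drops to a single bond. Signs aside, the labelled atoms bear about as much charge at the transition state as at the reactant end of the path. Of every 100 steps computed alike whose labelled atoms bear about as much charge, signs aside, at the transition state, acetonitrile in the conductor-like model lowers the barrier in 51, leaves it about the same in 33 and raises it in 16: this step is one of the 16 with the higher barrier; in SMD acetonitrile raises this step's barrier.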